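A: Begin with what the forecaster could see: the two drawn structures, the bonds that change, the level and the medium. It saw no number of the calculation. The step is `C[C:6](N)([OH:7])[CH:1]=[C:3](C)C>>C/[C:6](N)=[CH:1]/[C:3](C)(C)[OH:7]`.

B: Read it off for me.

A: In the reactant, C6 carries a methyl group, an amino group and the hydroxyl oxygen O7, and C1 is doubly bonded to C3, which bears two methyl groups. In the product, O7 sits on C3. C6-O7 breaks and C3-O7 forms. C6-C1 rises to a double bond, and C3-C1 drops to a single bond. The reacting atoms C6, C1, C3 and O7 form a ring of four atoms at the transition state.

B: How did the forecaster reason toward a barrier?

A: The forecaster pictured O7 bridging C6 and C3 in a four-centred arrangement. It reasoned that a purely covalent shift of this kind would be electronically awkward, so it expected a polar character. The forecaster argued that the nitrogen lone pair could push electrons toward C6 while the carbon-oxygen bond stretches. To the forecaster the oxygen should depart as something close to hydroxide over an amino-stabilised allyl cation. It expected the amino group to bring the barrier down, and it thought that the two methyl groups on C3 would help at the receiving carbon. The forecaster reasoned that stretching a strong carbon-oxygen bond with no solvent around should nevertheless cost a good deal.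

B: And the position of the transition state, and the lengths?

A: The forecaster judged the two sides to be close in stability, so it expected a central transition state. Both partial bonds to O7 were expected to be long. The forecaster thought that the breaking bond at C6 would be the shorter of the two, because the amino group should keep the oxygen's electron density near C6.

B: Now the geometry at the saddle point.

A: The calculation gives C6-O7 at 2.54 Å and C3-O7 at 2.40 Å at the transition state. The forecaster's guess that the breaking bond would be the shorter of the two does not hold. On what the next numbers mean: bond orders are Wiberg bond orders in the IAO basis and charges are IAO charges, at B3LYP-D3(BJ)/def2-SVP on the data set's geometries. The calculation finds a C6-O7 bond order of 0.20 at the transition state and a C3-O7 bond order of 0.24.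

B: How far has each bond changed?

A: On each bond's share: C6-O7 has made 79% of its change in bond order, and C3-O7 has made 25% of its change in bond order. For the pair, on average the two forming and breaking bonds stand at 52% of their change in bond order.

B: What of the carbon frame, and the charges?

A: The frame shows a C6-C1 bond order of 1.29 and a C3-C1 bond order of 1.53. The charge analysis gives O7 with a charge of -0.90 e, C6 with a charge of 0.26 e and C3 with a charge of 0.18 e.

B: Then how high is it?

A: A convention comes before any energy: what follows is electronic energy at B3LYP-D3/TZVP in the gas phase wherever nothing else is named, with each barrier counted from the reactant as the data set optimised it on its own. The RGD1 data set reports no path followed from this saddle point at a DFT level; it assigned the saddle point to this reaction with a trained classifier; the energies, at B3LYP-D3/TZVP, are the set's own, and the bond orders and charges are ours, at B3LYP-D3(BJ)/def2-SVP on the set's geometries. The data set lists this step in the opposite direction: the side told here as the reactant is the one that it lists as the product, and the barrier told here is counted from the data set's own energies of the saddle point and of that side. The calculation gives a barrier of 50.1 kcal/mol in electronic energy at B3LYP-D3/TZVP in the gas phase (above the reactant as the data set optimised it on its own).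

B: And the two sides against each other?

A: The calculation gives a reaction energy in electronic energy at B3LYP-D3/TZVP in the gas phase (between the molecules of the two sides, each as the data set optimised it on its own) that comes to -4.9 kcal/mol. At this level it puts the two sides further apart than forecast, with the product lower. For the way back it gives a 55.0 kcal/mol reverse barrier in electronic energy at B3LYP-D3/TZVP in the gas phase (above the product as the data set optimised it on its own).

B: Go through the verdicts one at a time. The barrier?

A: On the barrier: the blind forecast of 33.0 kcal/mol for the barrier in electronic energy at B3LYP-D3/TZVP in the gas phase (above the reactant as the data set optimised it on its own) lies 17.1 kcal/mol under the calculated value.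

B: The position of the transition state?

A: On the position: the blind forecast that the transition state would be central holds: the transition state is central.

B: The breaking bond?

A: On C6-O7: the blind forecast of 2.05 Å for C6-O7 at the transition state is 0.49 Å shorter than the calculated value.

B: The forming bond?

A: On C3-O7: the forecast of 2.15 Å for C3-O7 is 0.25 Å shorter than the calculated value.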